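`Br[c:3]1[cH:6][cH:1]o[cH:4]1.C/[CH:2]=[CH:7]/C=[O+]/[B-](F)(F)F>>C[C@@H:2]1[C@H:1]2O[C@H:4]([C:3](Br)=[CH:6]2)[C@H:7]1/C=[O+]/[B-](F)(F)F`

As drawn, one partner is a furan with a bromine atom on a ring carbon. The other is an enal with a methyl group at the end of its alkene, and its carbonyl oxygen is bound to a trifluoroborane unit. Two bonds form between them, C1-C2 and C4-C7, and an oxygen-bridged bicycle results.

For the furan and the enal, the reactant end of the path is one complex in which the two partners lie side by side.

The IAO charges on the labelled atoms, at B3LYP-D3(BJ)/def2-SVP, in e, each at the reactant end of the path, at the transition state and at the product end: C1 0.02, 0.06, 0.09; C6 -0.21, -0.14, -0.17; C3 -0.13, -0.10, -0.09; C4 0.01, 0.13, 0.09; C2 -0.02, -0.08, -0.09; C7 -0.18, -0.21, -0.16.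

C4 is the furan carbon between the ring oxygen and the carbon that bears bromine. In the calculation, on the way to the transition state C4 has become more positive by 0.12 e: the largest such shift among the labelled atoms.

Bond by bond, the Wiberg order (IAO basis, at B3LYP-D3(BJ)/def2-SVP) at the reactant end of the path, the transition state, the product end: C1-C2 0.01, 0.64, 0.94; C4-C7 0.00, 0.16, 0.91; C6-C3 1.25, 1.54, 1.84; C1-C6 1.61, 1.17, 0.99; C3-C4 1.58, 1.28, 0.98; C2-C7 1.73, 1.23, 0.95.

C1-C2 joins the unsubstituted furan carbon next to the ring oxygen to the methyl-bearing alkene carbon. C4-C7 joins the furan carbon beside the brominated position to the alkene carbon that carries the complexed formyl group. The computed orders show that of the bonds that form or break, C1-C2, which forms, has come furthest at the transition state, 68% of its change in bond order, and C4-C7, which forms, least, 18%.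

Over the bonds that form or break (C1-C2 and C4-C7), and not over those that only change their order, the synchronicity at the transition state comes to 0.41; at 1 all of them would have gone through the same share of their change in bond order.

The transition state has a single imaginary frequency of 252i cm-1; of the stretching of the two forming bonds in that mode C1-C2 makes up the largest share, 76%.

Reactant end of the path, transition state, product end: in that order, the sum of the Wiberg orders of the changing bonds that end at one atom: C4 (C4-C7 and C3-C4): 1.58, 1.44, 1.89, the transition state's the lowest of the three.

The exo transition state, in which the reacting atoms form a ring of six atoms with the enal s-trans and boron anti, stands at a 12.9 kcal/mol barrier in electronic energy above the separated molecules at ωB97M-V/def2-TZVP//B3LYP-D3(BJ)/def2-SVP in the gas phase.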